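Picture yourself handed `[H]/N=[CH:2]/[C:8](N)(O)[CH:1]=O` and told that it falls apart into `N=[C:2]=[C:8](N)O` and `[CH2:1]=O`. The forecaster thought at once of the ring that the moving atoms make. You can count it on the drawing: C2, C8, C1 and H2, four atoms. H2 sits on the imine carbon C2, and C1 is the formyl carbon, both attached to C8, which also carries the amino group and the hydroxyl group. In the step the C2-H2 bond breaks, the C1-H2 bond forms, and the C8-C1 bond breaks.

What did the forecaster make of that ring? It reasoned that a hydrogen crossing a four-membered array would be poorly aligned for the transfer. The forecaster concluded that this geometry alone should make the barrier high. It then looked at the substituents on C8. The forecaster argued that the lone pairs of the amino and hydroxyl groups could feed into the developing cumulene, and that this should ease the later part of the path. The forecaster held that the carbonyl group at C1 would polarize the C8-C1 bond, so that C1 should accept the hydrogen readily. To the forecaster these effects would only trim the barrier.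

And the look of the saddle point? The forecaster pictured the hydrogen about midway between its two carbons, with C2-H2 expected to be stretched beyond its normal length. It thought that C8-C1 would be much elongated yet still attached, since cleavage and migration were expected to go hand in hand. The forecaster reasoned that two breaking bonds against one forming bond, with a product side steadied by the heteroatoms, should put the saddle point near the middle of the path.

Now to the calculation, geometry before energy. At the start it gives C2-H2 measuring 1.11 Å at the reactant end of the path and C8-C1 measuring 1.54 Å. At the saddle point it gives 1.26 Å for C1-H2 and 1.79 Å for C2-H2 and 1.61 Å for C8-C1 at the transition state. So where is the hydrogen? C2-H2 at the transition state, 1.79 Å, is longer than C1-H2, 1.26 Å.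

How far has each bond gone? A word on the measure: charges are IAO charges and bond orders are Wiberg bond orders in the IAO basis, at B3LYP-D3(BJ)/def2-SVP. By that measure C2-H2 stands at 79% of its change in bond order at the transition state, and C1-H2 stands at 72% of its change in bond order. For the carbon-carbon bond, C8-C1 stands at 10% of its change in bond order. So the guess that cleavage and migration would go hand in hand does not hold: the migration runs ahead. The calculation also finds that the bond order of C2-H2 at the transition state, 0.19, is smaller than that of C8-C1, 0.82. As for the sequence, along the path C2-H2 and C1-H2 change together, and along the path C8-C1 lags behind C2-H2. Does that split the path into parts? The calculation finds that the path has a single stage. It also gives a synchronicity of 0.60 at the transition state, and the three forming and breaking bonds have made 54% of their change in bond order on average at the transition state.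

You may also ask what the hydrogen carries as it crosses. The calculation gives 0.11 e on H2 at the reactant end of the path and 0.01 e on H2 at the transition state. For the carbon it leaves, the calculation gives 0.04 e on C2 at the reactant end of the path and 0.29 e on C2 at the transition state.

Now the height. The convention comes ahead of it: unless something else is named, an energy here is an electronic energy at ωB97M-V/def2-TZVP on geometries from B3LYP-D3(BJ)/def2-SVP in the gas phase, and a barrier is counted from the minimum at the reactant end of the path. The calculation gives a barrier of 75.7 kcal/mol in electronic energy above the minimum at the reactant end of the path at ωB97M-V/def2-TZVP//B3LYP-D3(BJ)/def2-SVP in the gas phase. For the whole step it gives a reaction energy of 41.9 kcal/mol in electronic energy between the minima at the two ends of the path at ωB97M-V/def2-TZVP//B3LYP-D3(BJ)/def2-SVP in the gas phase.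

That leaves the guesses, one at a time. On the height: the blind forecast of 56.0 kcal/mol for the barrier in electronic energy above the minimum at the reactant end of the path at ωB97M-V/def2-TZVP//B3LYP-D3(BJ)/def2-SVP in the gas phase came out 19.7 kcal/mol too low. On the bond from C2 to the hydrogen: the blind forecast of 1.42 Å for C2-H2 at the transition state came out 0.37 Å too short. On the carbon-carbon bond: the forecast of 2.05 Å for C8-C1 came out 0.44 Å too long. On the place of the saddle point along the path: the blind forecast that the transition state would be central holds: the saddle point is central.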